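Right. I start at the reactant end, with the two partners as drawn. One is the ring `C[c:8]1[n:1][cH:9][cH:5][n:2][n:10]1`. I read it atom by atom. It has six members and three nitrogens. C8 carries the methyl group and stands between N1 and N10. N10 is bonded to N2, N2 to C5, C5 to C9, and C9 back to N1. C5 and C9 each carry one hydrogen. The other partner is the alkene `COC[C:3](C)=[CH2:7]`. C7 is its methylene end. C3 is the inner carbon, and it carries a methyl group and a methoxymethyl group.

Now the other end of the reaction, `COC[C@:3]1(C)[C@H:5]2[CH:9]=[N:1][C@:8](C)([N:10]=[N:2]2)[CH2:7]1`. I trace the labels there. C8 is bonded to C7, and C5 to C3. C8 and C5 are bridgeheads, linked by three bridges of two atoms each: N10 and N2, N1 and C9, C7 and C3.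

So I write down the bonds. C8-C7 is a new bond. C5-C3 is a new bond. Those are the two that form, and nothing breaks as drawn. C7-C3 drops to a single bond. C8-N10, N2-C5, C8-N1 and C9-C5 each drop to a single bond. N10-N2 rises to a double bond, and N1-C9 rises to a double bond.

Three things are open. Where on the path does the transition state lie? How high is it? Do C8-C7 and C5-C3 change together or one after the other?

I fix my terms. Barriers are counted from the complex of the two partners; unless something else is named they are given in electronic energy, in the gas phase, at B3LYP-D3(BJ)/def2-SVP. By bond order is meant the Wiberg bond order in the IAO basis, by charge the IAO charge.

I begin walking the path and watch the two carbon pairs that have to join. At 4% of the stretch of the path in which the bonds change the electronic energy at B3LYP-D3(BJ)/def2-SVP in the gas phase is 11.4 kcal/mol above the complex of the two partners, with C8-C7 at 2.56 Å (bond order 0.06), C5-C3 at 2.66 Å (0.05).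

Next I look for the top of the climb. The transition state comes at 55% of the stretch of the path in which the bonds change. I place it against the whole set of bond changes. Judged by how far the bond changes have come, the transition state is central.

Now its height. The calculation gives a barrier of 23.8 kcal/mol in electronic energy above the complex of the two partners at B3LYP-D3(BJ)/def2-SVP in the gas phase. Beside it I set a barrier of 25.4 kcal/mol in electronic energy above the complex of the two partners at ωB97M-V/def2-TZVP//B3LYP-D3(BJ)/def2-SVP in the gas phase.

I turn to my question on the two new bonds, and I look at them at the top. C8-C7 and C5-C3 are about equally far along at the transition state. I follow each one on along the path. C8-C7 reaches half of its change at 58% of the stretch of the path in which the bonds change, and C5-C3 reaches half of its change at 61% of that stretch. I ask how many stages the whole change takes. Along the path the bonds change in one stage.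

I walk on toward the product end and look at the same two carbon pairs once more. At 75% of the stretch of the path in which the bonds change the electronic energy at B3LYP-D3(BJ)/def2-SVP in the gas phase is 16.9 kcal/mol above the complex of the two partners, with C8-C7 at 1.85 Å (bond order 0.72), C5-C3 at 1.98 Å (0.63).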